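`C[C@H:8]1[CH:4]=[C:1](c2ncco2)[CH2:9][N:6]=[N:5]1`

Each reactant is a six-membered ring that holds a nitrogen-nitrogen double bond. N5 is bonded to C8, and N6 is bonded to C9. C8 bears a methyl group and one hydrogen, while C9 is a methylene. C4 carries one hydrogen and is double-bonded to C1, and C1 bears the oxazole ring. The oxazole ring thus stands next to the methylene C9, and the methyl-bearing C8 lies across C4 from it. The two reactants, `C[C@H:8]1[CH:4]=[C:1](c2ncco2)[CH2:9][N:6]=[N:5]1` and `C[C@@H:8]1[CH:4]=[C:1](c2ncco2)[CH2:9][N:6]=[N:5]1`, differ only in the configuration at C8. They are mirror images, and either enantiomer can take either of the paths that follow.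

On each path C8-N5 and C9-N6 break, and dinitrogen leaves. C8-C4 and C1-C9 each rise to a double bond, N5-N6 rises to a triple bond, and C4-C1 drops to a single bond. Both paths share this list of bonds, and they go by the name of the alkene that remains. The E-alkene path runs `C[C@H:8]1[CH:4]=[C:1](c2ncco2)[CH2:9][N:6]=[N:5]1>>C/[CH:8]=[CH:4]/[C:1](c1ncco1)=[CH2:9].[N:6]#[N:5]`, and the Z-alkene path runs `C[C@@H:8]1[CH:4]=[C:1](c2ncco2)[CH2:9][N:6]=[N:5]1>>C/[CH:8]=[CH:4]\[C:1](c1ncco1)=[CH2:9].[N:6]#[N:5]`.

The forecaster pictured the methyl group on C8 as lying either outside or inside the forming diene. The outside placement would give the E-alkene, and the inside placement would give the Z-alkene. The forecaster reasoned that the inside placement would cost energy because the methyl would press on the hydrogens of C9. It reasoned that the Z double bond would put the methyl on the same side as C1 and its oxazole ring, and that the diene could not then relax into its extended shape. The forecaster assumed that the developing conjugation would help both transition states alike. The forecaster expected that the E-alkene path would have the lower barrier, and it guessed a definite gap from the inside placement alone.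

What follows is electronic energy at ωB97M-V/def2-TZVP on geometries from B3LYP-D3(BJ)/def2-SVP in the gas phase wherever nothing else is named, with each barrier counted from the reactant at its lowest located minimum. On the ordering of the two paths, the blind forecast that the E-alkene path would have the lower barrier holds: the barrier in electronic energy above the reactant at its lowest located minimum at ωB97M-V/def2-TZVP//B3LYP-D3(BJ)/def2-SVP in the gas phase on the Z-alkene path, 18.4 kcal/mol, is higher than that on the E-alkene path, 12.8 kcal/mol. The blind forecast of 3.0 kcal/mol for the gap by which the E-alkene path would lie below the other, both barriers taken in electronic energy above the reactant at its lowest located minimum at ωB97M-V/def2-TZVP//B3LYP-D3(BJ)/def2-SVP in the gas phase, came out 2.6 kcal/mol too small.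

The geometry of the two breaking bonds comes next: the calculation finds lengths of 1.90 Å for C8-N5 and 1.74 Å for C9-N6 at the E-alkene transition state, and lengths of 1.92 Å for C8-N5 and 1.79 Å for C9-N6 at the Z-alkene transition state. Between these two structures, the E-alkene path is favoured over the Z-alkene path, of the paths computed, and the barrier in electronic energy above the reactant at its lowest located minimum at ωB97M-V/def2-TZVP//B3LYP-D3(BJ)/def2-SVP in the gas phase of the E-alkene path lies 5.6 kcal/mol below that of the Z-alkene path.

The next question is how far each bond has travelled toward its product value, and the bond orders are of Wiberg's kind, in the IAO basis, at B3LYP-D3(BJ)/def2-SVP. The two paths are about the same in the C8-N5 distance and the mean share of their change in bond order that the two breaking bonds have made, all at the transition state. Two contrasts remain between the structures. At the methylene end, C9-N6 at the Z-alkene transition state, 1.79 Å, is longer than that bond at the E-alkene transition state, 1.74 Å. Beside that distance, the synchronicity at the E-alkene transition state, 0.84, is smaller than that at the Z-alkene transition state, 0.90.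

Beyond the transition states lie the products: the reaction energy in electronic energy between the separate, relaxed molecules of the two sides at ωB97M-V/def2-TZVP//B3LYP-D3(BJ)/def2-SVP in the gas phase on the Z-alkene path, -31.9 kcal/mol, is higher than that on the E-alkene path, -33.7 kcal/mol. A last pair of barriers stands beside these: the barrier in electronic energy above the reactant at its lowest located minimum at B3LYP-D3(BJ)/def2-SVP in the gas phase on the E-alkene path, 9.4 kcal/mol, is lower than that on the Z-alkene path, 14.3 kcal/mol.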